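`C=[C:3]1[C:9](C)=[C:1](N)C[NH:2]1`

Which bonds have to be made and broken among N2, C1 and C3 in `C=[C:3]1[C:9](C)=[C:1](N)C[NH:2]1>>C=[C:3]=[C:9](C)[C:1]1(N)C[NH:2]1`?

By its class are meant the steps of two public data sets, computed anew, that share its pattern of bonds formed, broken and changed in order between the same elements.

What is the starting molecule? The species `C=[C:3]1[NH:2]C[C:1](N)=[C:9]1C` holds a ring of five atoms: N2, C3, C9, C1 and one unlabelled methylene carbon, which links C1 to N2. The ring holds one double bond, C1-C9. A second double bond lies outside the ring and joins C3 to a terminal methylene group.

What sits at each reacting atom? N2 is a ring nitrogen that bears one hydrogen and is bonded to C3 and to the unlabelled methylene carbon. C3 bears the terminal methylene group. C9 bears a methyl group. C1 bears an amino group and is bonded to the unlabelled methylene carbon. No atom carries a formal charge on either side of the reaction, and no hydrogen changes its place.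

What happens to the bonds? One bond forms and one breaks: N2-C1 forms, and N2-C3 breaks. Two further bonds change in order: C1-C9 drops to a single bond, and C3-C9 rises to a double bond.

What shape do the reacting atoms take on the way? At the saddle point, N2, C1, C9 and C3 form a ring of four atoms.

What is new in the product? In `C=[C:3]=[C:9](C)[C:1]1(N)C[NH:2]1` a ring of three atoms stands in place of the ring of five: N2, C1 and the unlabelled methylene carbon. C1 now bears the amino group, two ring bonds and a single bond to C9. C3 now stands between two double bonds, one to the terminal methylene group and one to C9.

Both barriers are electronic energies in the gas phase, counted from the minimum at the reactant end of the path, on geometries from B3LYP-D3(BJ)/def2-SVP. -1.3 kcal/mol: by so much this step's barrier moves from M06-2X/def2-TZVP, 91.2 kcal/mol, to ωB97M-V/def2-TZVP, 89.9 kcal/mol. Eight of ten of the 181 steps of its class computed alike show a move between -2.2 kcal/mol and -0.9 kcal/mol, with a median of -1.5 kcal/mol: this step lies inside that span. A next step of this class computed alike: its barrier at M06-2X/def2-TZVP plus the class's median, give or take 0.7 kcal/mol, is what to expect at ωB97M-V/def2-TZVP: it held in eight of ten or more of these steps. For this step the sum is 89.7 kcal/mol and the barrier at ωB97M-V/def2-TZVP 89.9 kcal/mol: 0.2 kcal/mol apart, within the allowance; taken as it is, the barrier at M06-2X/def2-TZVP misses that at ωB97M-V/def2-TZVP by 1.3 kcal/mol; this step is itself among the 181 steps counted.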